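`c1ccc([C:9]#[N+:3][S-:4])cc1.C1CC([CH:6]=[CH2:5])C1`

Notes to self on this step, structures first. C9 carries a phenyl ring and is drawn triple-bonded to N3, and N3 carries S4 at the end of the chain. The formal charges stand on that chain: plus on N3, minus on S4. In the other partner, C6 carries a four-membered carbon ring and one hydrogen, and C5 is a plain methylene end, with C5-C6 as the drawn double bond. As drawn: `c1ccc([C:9]#[N+:3][S-:4])cc1.C1CC([CH:6]=[CH2:5])C1>>c1ccc([C:9]2=[N:3][S:4][C@@H:6](C3CCC3)[CH2:5]2)cc1`. As drawn, from left to right, this step is a 1,3-dipolar cycloaddition of a nitrile sulfide to an alkene.

Reading across the arrow, two bonds form: C9-C5 and S4-C6. C5-C6 drops to a single bond. C9-N3 is drawn triple on the left and double on the right. N3 stays bonded to S4, and the formal charges are gone on the right. So the chain of C9, N3 and S4 ends up closed across C5 and C6. The product holds a five-membered ring with one nitrogen and one sulfur in it. The drawing also fixes which end goes where: the methylene end C5 joins C9, the carbon with the phenyl ring, and C6, with its four-membered ring, joins S4. C5 ends up as a ring methylene, bonded to C9 and C6. C6 is a stereocentre on the right, and the phenyl ring and the four-membered ring stay untouched as drawn.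

Two conventions to keep straight. By bond order is meant the Wiberg bond order in the IAO basis, by charge the IAO charge. What follows is electronic energy at B3LYP-D3(BJ)/def2-SVP in the gas phase, with each barrier counted from the complex of the two partners, wherever nothing else is named.

The pairs to watch are C9 with C5 and S4 with C6. For those two pairs, at 3% of the stretch of the path in which the bonds change, the electronic energy at B3LYP-D3(BJ)/def2-SVP in the gas phase is 7.2 kcal/mol above the complex of the two partners, with C9-C5 at 2.68 Å (bond order 0.06), S4-C6 at 3.08 Å (0.06).

Where does the transition state lie? The transition state is reached at 34% of the stretch of the path in which the bonds change. How high is it? Here the calculation gives a barrier of 11.3 kcal/mol above the complex of the two partners, in electronic energy at B3LYP-D3(BJ)/def2-SVP in the gas phase, and right beside it stands a barrier of 14.5 kcal/mol above the complex of the two partners, in electronic energy at ωB97M-V/def2-TZVP//B3LYP-D3(BJ)/def2-SVP in the gas phase. How far have the two forming bonds come at that point? At the transition state the two forming bonds stand, on average, at 25% of their change in bond order; under 40% counts as early and over 60% as late, so it is early; the per cent of the stretch measures something else, the place on the way. Along the path the bonds change in one stage.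

Back on C9-C5 and S4-C6, at 98% of the stretch of the path in which the bonds change, the electronic energy at B3LYP-D3(BJ)/def2-SVP in the gas phase is 28.0 kcal/mol below the complex of the two partners, with C9-C5 at 1.55 Å (bond order 0.97), S4-C6 at 2.11 Å (0.85). The path goes on beyond the point at 98% of that stretch: the energy there is still 10.1 kcal/mol above the minimum at the product end of the path. The step as a whole has a reaction energy that comes to -38.1 kcal/mol between the minima at the two ends of the path, in electronic energy at B3LYP-D3(BJ)/def2-SVP in the gas phase. With the geometries unchanged, a better level, ωB97M-V/def2-TZVP, gives this step a reaction energy of -47.1 kcal/mol.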